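`CC[C@@H]1C[N:5]([Si:8](C)(C)C)[C:6]1=[O:2]`

Which bonds among Si8, N5, C6 and O2 have to be made and broken in `CC[C@@H]1C[N:5]([Si:8](C)(C)C)[C:6]1=[O:2]>>CC[C@@H]1C[N:5]=[C:6]1[O:2][Si:8](C)(C)C`, and what stands on each side of the step?

The step drawn here, read from left to right, is a 1,3-shift of a silyl group from nitrogen to oxygen.

Si8-O2 has to be made and Si8-N5 has to be broken. N5-C6 rises to a double bond and C6-O2 drops to a single bond. The reactant is a neutral lactam with a ring of four atoms. Inside that ring N5 is bonded to C6 and to a methylene carbon; the methylene carbon is bonded to a ring carbon that bears one hydrogen and an ethyl group, and this ring carbon is bonded to C6. Outside the ring, N5 carries Si8, the silicon of a trimethylsilyl group, and C6 carries O2 as a carbonyl oxygen with no further partner. The product is a neutral cyclic imidate, also with a ring of four atoms. Its N5 bears nothing outside the ring, with a double bond to C6 and a single bond to the methylene carbon. Its C6 bears the trimethylsilyloxy group, in which O2 links C6 to Si8.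

The two levels differ in how the energy is computed, not in the structures: the geometries are those of B3LYP-D3(BJ)/def2-SVP; electronic energies in the gas phase are used throughout; a reaction energy is the difference between the reactant and the product, each at its lowest located minimum.

For this step the calculation gives a reaction energy of 7.4 kcal/mol at M06-2X/def2-TZVP and of 8.4 kcal/mol at ωB97M-V/def2-TZVP; the shift is +1.0 kcal/mol.

Among the 198 steps counted for this class, the median shift is +0.9 kcal/mol and eight of ten fall between +0.5 kcal/mol and +1.4 kcal/mol; this step, one of those counted, lies inside that span.

With a further step of this class in hand, add 0.9 kcal/mol to the value at M06-2X/def2-TZVP, and the result estimates that step's reaction energy at ωB97M-V/def2-TZVP; 0.5 kcal/mol is the margin, as far as that span reaches from the median; such a margin covers the move from one level to the other and says nothing of the error left at the second.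

Applied to this step, the rule turns 7.4 kcal/mol into 8.3 kcal/mol (plus 0.9 kcal/mol); the calculation at ωB97M-V/def2-TZVP has 8.4 kcal/mol, a gap of 0.1 kcal/mol, inside the margin.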